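`C[N+:5]([B-:6](F)(F)[CH2:3][C:4](C(F)(F)F)=[CH2:2])=[CH2:7]>>C[N:5]([B:6](F)F)[CH2:7][CH2:2][C:4](C(F)(F)F)=[CH2:3]`

`C[N+:5]([B-:6](F)(F)[CH2:3][C:4](c1ccco1)=[CH2:2])=[CH2:7]>>C[N:5]([B:6](F)F)[CH2:7][CH2:2][C:4](c1ccco1)=[CH2:3]`

Read from left to right, both reactions drawn here are of one class: each is a transfer of the allyl group from boron to the imine carbon within the adduct of an allylborane with an imine, over a ring of six, giving an aminoborane.

The single change between the two structures lies on C4: the trifluoromethyl member carries a trifluoromethyl group there, and the 2-furyl member a furan ring joined through the carbon next to its ring oxygen. All other atoms of the two reactants are alike. Each reactant is a neutral molecule with two formal charges. B6 is a negative boron bearing two fluorines and the allylic carbon C3; N5 is a positive iminium nitrogen bearing a methyl group and joined to B6, with a double bond to the methylene carbon C7. C3 is joined to C4, which has a double bond to the terminal methylene carbon C2. In both members, C2-C7 forms and C3-B6 breaks. C2-C4 drops to a single bond, C4-C3 rises to a double bond, and N5-C7 drops to a single bond. C4 is an end of neither the forming bond nor the breaking bond. It is bonded to C2 and to C3, and the varied group stands on this atom, next to both. Each product is an open-chain aminoborane: N5 bears the methyl group, B6 with its two fluorines, and C7, which is linked through C2 to C4. C4 keeps the varied group and ends the chain with the methylene carbon C3.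

For either member a barrier is the height above the reactant at its lowest located minimum; the geometries come from B3LYP-D3(BJ)/def2-SVP for both kinds of energy, the harmonic frequencies from the same level; the level and the medium stay the same throughout: B3LYP-D3(BJ)/def2-SVP, in the gas phase; at 1.0 kcal/mol or less a gap counts as too close to call; the free energies are for 298.15 K, each molecule taken as an ideal gas at 1 atm.

The barriers in electronic energy are 9.4 kcal/mol for the trifluoromethyl member and 3.3 kcal/mol for the 2-furyl member; the gap is 6.1 kcal/mol, and the lower barrier is the 2-furyl member's.

In free energy, the trifluoromethyl member has a barrier of 10.3 kcal/mol and the 2-furyl member one of 4.9 kcal/mol: the two lie 5.4 kcal/mol apart, and the 2-furyl member has the lower barrier.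

With the change of the kind of energy the trifluoromethyl member's barrier moves by +0.9 kcal/mol and the 2-furyl member's by +1.6 kcal/mol; the gap between the two, counted as the 2-furyl member's barrier less the trifluoromethyl member's, changes from -6.1 kcal/mol to -5.4 kcal/mol, by 0.7 kcal/mol.

Over 182 counted pairs, made of 134 reactions of this class, a single barrier moves by a median of 1.6 kcal/mol, the gap of a pair by a median of 0.3 kcal/mol, signs left aside; eight of ten gaps stay within 0.6 kcal/mol; of the 117 pairs whose gap is called in electronic energy, the order in free energy is the same in 106, the reverse in none and too close to call in 11; the class's count takes in this pair too.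

Where a further pair of the class comes in, the gap in electronic energy stands for the gap in free energy, give or take 0.6 kcal/mol in eight cases of ten; a barrier by itself moves by 1.6 kcal/mol in the median, at least twice as far as a gap (0.3 kcal/mol); these numbers are on the change of the kind of energy alone, not on how true the harmonic treatment is.

This pair's gap moves by 0.7 kcal/mol, beyond the allowance of 0.6 kcal/mol; and the order stands: the lower barrier is the 2-furyl member's in electronic energy and in free energy.

How often such an estimate holds was counted on some computed cases of the class; for further cases it may hold less often.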